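Take nothing on trust; begin with the drawing. The reaction as drawn is `Br[C:7]#[CH:4].C[B:2](Cl)[Cl:5]>>C[B:2](Cl)/[CH:4]=[C:7](/Br)[Cl:5]`. On the left stand two molecules. In the alkyne, C7 carries the bromine and C4 carries a hydrogen, and a triple bond joins C4 and C7. In the borane, B2 carries a methyl group and two chlorines, and one of those chlorines is Cl5. On the right stands one molecule: B2 keeps the methyl group and its other chlorine and is now bonded to C4, C7 holds both the bromine and Cl5, and C4 keeps its hydrogen. The bond between C4 and C7 is drawn double there. The step drawn here, read from left to right, is a haloboration of an alkyne, boron and the halogen adding to one side over four centres.

Read off the two sides, the bookkeeping is plain: C4-B2 forms, C7-Cl5 forms, and B2-Cl5 breaks. Two bonds form and one breaks, and Cl5 moves from boron to carbon. But a drawing has no clock and no energy scale, and it says nothing on what the atoms do in between. So every claim from here on has to be tested against numbers. For those numbers, unless the sentence names something else, read every energy as electronic energy at B3LYP-D3(BJ)/def2-SVP in the gas phase and every barrier as measured from the complex of the two partners. Likewise, the bond orders are of Wiberg's kind, in the IAO basis and the charges are IAO charges.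

Where do the three changing bonds stand at a point on the climb? 25% of the way along the stretch of the path in which the bonds change, the electronic energy at B3LYP-D3(BJ)/def2-SVP in the gas phase lies 19.2 kcal/mol above the complex of the two partners; C4-B2 measures 1.75 Å (bond order 0.59), C7-Cl5 measures 2.65 Å (0.08), B2-Cl5 measures 1.91 Å (0.86). Where does the transition state lie? 29% of the stretch of the path in which the bonds change lies before the transition state. How high is it? The calculation puts the climb at a 19.9 kcal/mol barrier above the complex of the two partners, in electronic energy at B3LYP-D3(BJ)/def2-SVP in the gas phase. Beside it stands a 22.8 kcal/mol barrier above the complex of the two partners, in electronic energy at ωB97M-V/def2-TZVP//B3LYP-D3(BJ)/def2-SVP in the gas phase. How far have the bond changes come there? Judged by how far the bond changes have come at the transition state, 39% on average (under 40% early, over 60% late), the transition state is early; the per cent of the stretch says where it lies on the way, which is another measure. Which of the two new bonds, C4-B2 or C7-Cl5, has come further at that saddle point? At the transition state, C4-B2 is further along than C7-Cl5. And what of B2-Cl5, the bond that must break? At the transition state, B2-Cl5 is less advanced than C4-B2.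

Do the bonds change together or one after the other? Along the path C4-B2 changes before C7-Cl5. And the two bonds at Cl5, B2-Cl5 and C7-Cl5: do they part company along the path? Along the path B2-Cl5 and C7-Cl5 change together. As for the profile, the path runs in one stage.

Turn now to Cl5 and its two partners, C7 and B2. Which of the two holds Cl5 more firmly at the next point worth checking? 49% of the way along the stretch of the path in which the bonds change, the electronic energy at B3LYP-D3(BJ)/def2-SVP in the gas phase lies 5.6 kcal/mol above the complex of the two partners; C4-B2 measures 1.60 Å (bond order 0.88), C7-Cl5 measures 2.04 Å (0.76), B2-Cl5 measures 2.18 Å (0.46). From the point at 49% of that stretch the energy has 25.0 kcal/mol yet to fall to the minimum at the product end of the path. The calculation gives a -19.4 kcal/mol reaction energy between the minima at the two ends of the path, in electronic energy at B3LYP-D3(BJ)/def2-SVP in the gas phase.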